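In `N#[C:3][CH2:8][NH:7][C:4](N)=[CH2:9]>>N#[C:3][CH2:9]/[C:4](N)=[NH+:7]\[CH2-:8]`, the cyano group sits on the methylene carbon C8, which is bonded to N7, and the terminal methylene carbon C9 is doubly bonded to C4, which bears an amino group as well as N7. A carbon-carbon bond forms, a carbon-carbon bond breaks, a carbon-nitrogen single bond becomes a double bond and a carbon-carbon double bond becomes a single bond: this pattern the step shares with the other members of its class, steps that start from one molecule, all from a public data set, all recomputed alike. The sorting looks at the changing bonds and at which of them share an atom, at nothing beyond in the molecule; the members hold up to 9 non-hydrogen atoms. The reactant has no ring and no formal charge; it counts seven non-hydrogen atoms, and N7 bears one hydrogen and links the alkene carbon C4 to the cyanomethyl unit. The two carbons that exchange the cyano group, C8 and C9, stand at the ends of a chain of four atoms, with N7 and C4 between them. The bond C8-C3 breaks, and the cyano carbon C3 takes C9 as its new partner: C9-C3 forms. In the same step, C4-C9 drops to a single bond. What is new in the product `[CH2-:8]/[NH+:7]=[C:4](/N)[CH2:9][C:3]#N` is the cyanomethyl unit on C4, built from C9 and the cyano group, and a pair of formal charges: N7 bears a positive charge and a double bond to C4, while C8, now a methylene end bonded to N7 alone, bears a negative charge. Gas phase, electronic energies, barriers from the minimum at the reactant end of the path; the geometries come from B3LYP-D3(BJ)/def2-SVP. From M06-2X/def2-TZVP to ωB97M-V/def2-TZVP this step's barrier goes from 50.6 kcal/mol to 51.2 kcal/mol: by +0.6 kcal/mol. Over 38 steps of the class, computed alike, that change has a median of +0.4 kcal/mol; its middle eight tenths run from -1.2 kcal/mol to +1.5 kcal/mol: this step lies inside that span. A small median move, +0.4 kcal/mol: the allowance is what to mind; take the barrier at M06-2X/def2-TZVP of a next step computed alike and add the median of its class; the barrier at ωB97M-V/def2-TZVP should lie within 1.6 kcal/mol of that: of the steps counted, eight of ten or more bear that out. Left as it stands, this step's 50.6 kcal/mol at M06-2X/def2-TZVP lies 0.6 kcal/mol from its barrier at ωB97M-V/def2-TZVP; once the median is added the distance is 0.2 kcal/mol (the sum: 51.0 kcal/mol): within the allowance. This step is itself among the 38 steps counted.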